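I start at the reactant end, where every bond is still as drawn: `[H]/N=C\[N:8]([C-:3]=[NH2+])/[C:9](C)=N\[H]`. I read it off atom by atom. N8 is the hub. It carries three carbon groups. One is a formimidoyl arm, which I leave alone. One is C3, drawn with a negative formal charge and double-bonded to a positively charged amino nitrogen. The third is C9, which bears a methyl group and an imine nitrogen.

Now the product: `[H]\N=C/[N:8]=[C:3](N)/[C:9](C)=N\[H]`. C9 is no longer on N8. It is on C3. C3 has kept its nitrogen, now drawn as a plain amino group, and the formal charges are gone. I list the changes and commit to them. C3-C9 forms. C9-N8 breaks. C3-N8 rises to a double bond. The whole acetimidoyl group moves from the nitrogen to the neighbouring carbon.

Three atoms do the work: C3, N8 and C9. C3 and C9 are both bonded to N8, so closing C3-C9 makes a triangle. At the transition state the reacting atoms form a ring of three atoms.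

My questions are these. Where on the path does the transition state lie? How far has each of the two bonds at C9 come there? Do the bonds change in one go or in separate phases? And how high is the barrier?

I need conventions before I read any value. For the energies, the level is B3LYP-D3(BJ)/def2-SVP in the gas phase and the energies are given in electronic energy, unless something else is named; a barrier is counted from the minimum at the reactant end of the path. For the bonds, by bond order is meant the Wiberg bond order in the IAO basis.

I take the phases question at once. The computed path says that along the path the bonds change in one stage.

Now I walk the path. I pick a point on the reactant side and look at the two distances from C9, one to C3 and one to N8. 25% into the stretch of the path in which the bonds change, the electronic energy at B3LYP-D3(BJ)/def2-SVP in the gas phase stands at 13.0 kcal/mol above the minimum at the reactant end of the path; C3-C9 is 2.24 Å long (bond order 0.05), C9-N8 is 1.46 Å long (0.93).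

Next I look for the top. I ask where it lies, and the calculation finds that the transition state comes at 71% of the stretch of the path in which the bonds change. I go to that very point and look at the same two distances in the triangle again. 71% into the stretch of the path in which the bonds change, the electronic energy at B3LYP-D3(BJ)/def2-SVP in the gas phase stands at 34.6 kcal/mol above the minimum at the reactant end of the path; C3-C9 is 1.67 Å long (bond order 0.63), C9-N8 is 1.64 Å long (0.61).

Which of the two bonds at C9 has come further at this point? By the bond orders, at the transition state, C3-C9 is further along than C9-N8.

How does the saddle point sit between the two ends? Here judged by how far the bond changes have come, the transition state is central.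

The height is left. The path's own top corresponds to a 34.6 kcal/mol barrier in electronic energy above the minimum at the reactant end of the path at B3LYP-D3(BJ)/def2-SVP in the gas phase. On the same geometries, the second method yields a 36.5 kcal/mol barrier in electronic energy above the minimum at the reactant end of the path at ωB97M-V/def2-TZVP//B3LYP-D3(BJ)/def2-SVP in the gas phase.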